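`Fc1cccc([N:2]=[N+:5]=[N-:7])c1.NC(=O)[CH:1]=[CH2:3]`

The bonds change within a ring of five atoms at the transition state: N2, N5 and N7 of the azide and C1 and C3 of the alkene. The whole step is `Fc1cccc([N:2]=[N+:5]=[N-:7])c1.NC(=O)[CH:1]=[CH2:3]>>NC(=O)[C@@H:1]1[N:2](c2cccc(F)c2)[N:5]=[N:7][CH2:3]1`. In the names used below, partner A is `[N-:7]=[N+:5]=[N:2]c1cccc(F)c1`, which bears N2, N5 and N7, and partner B is `[CH2:3]=[CH:1]C(N)=O`, which bears C1 and C3. Two bonds form, N2-C1 and N7-C3. C1-C3 and N2-N5 each drop to a single bond. N2 carries the fluorophenyl ring, and N7 is the terminal nitrogen with the formal negative charge. C1 carries the carboxamide group, while C3 is an unsubstituted methylene end. The drawn product is a ring in which the aryl-bearing nitrogen sits next to the amide-bearing carbon. Three questions stay open. How long are the two new bonds at the saddle point? Where between reactants and product does that point lie? Which partner gives electrons to the other?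

The optimised saddle point has the amide carbonyl group s-trans to the reacting C1-C3 double bond, and N7-C3 at the transition state, 2.08 Å, is shorter than N2-C1, 2.16 Å. For scale, the finished ring shows an N2-C1 distance of 1.46 Å at the product end of the path and an N7-C3 distance of 1.48 Å. To count the change in bonding, bond orders are Wiberg bond orders in the IAO basis and charges are IAO charges, at B3LYP-D3(BJ)/def2-SVP. On that measure the bond order of N7-C3 at the transition state, 0.40, is larger than that of N2-C1, 0.31. The alkene bond keeps a bond order of 1.51 for C1-C3 at the transition state. As for the course of the change, the path runs in one stage, and the computed structure has a synchronicity of 0.88 at the transition state. On the position of the saddle point, the two forming bonds have made 36% of their change in bond order on average at the transition state, and the transition state is early.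

The direction of electron flow is asked of the frontier orbitals, where the gap from the HOMO of partner A to the LUMO of partner B at B3LYP-D3(BJ)/def2-SVP, 5.4 eV, and the gap from the HOMO of partner B to the LUMO of partner A at B3LYP-D3(BJ)/def2-SVP, 5.6 eV, are about the same. In the charges, partner A has taken up 0.06 e of charge at the transition state.

What does it cost to reach this geometry? For all energies, the level is ωB97M-V/def2-TZVP//B3LYP-D3(BJ)/def2-SVP in the gas phase and the energies are given in free energy (harmonic, 1 M), unless something else is named; a barrier is counted from the complex of the two partners. The azide has to bend and the alkene carbons have to leave their reactant shape. In the calculation, the 22.4 kcal/mol of electronic energy to distort partner A, the 7.5 kcal/mol of electronic energy to distort partner B and the electronic interaction energy of -18.8 kcal/mol between them add up to the barrier of 11.1 kcal/mol in electronic energy above the separated molecules at B3LYP-D3(BJ)/def2-SVP in the gas phase.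

How high, then, is the climb in free energy, and where does the step end? The saddle point stands for a 25.5 kcal/mol barrier in free energy (harmonic, 1 M) above the complex of the two partners at ωB97M-V/def2-TZVP//B3LYP-D3(BJ)/def2-SVP in the gas phase. Beyond it, the closed ring corresponds to a reaction energy of -20.8 kcal/mol in free energy (harmonic, 1 M) between the minima at the two ends of the path at ωB97M-V/def2-TZVP//B3LYP-D3(BJ)/def2-SVP in the gas phase.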